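`c1[cH:6][c:8]2c([nH][c:1]([c:4]2-[c:9]2[cH:7]ccc3[c:2]2[cH:5]ccc3)[O:3]C(C)=O)cc1`

A: The bond C4-C9 is the part that moves in `c1[cH:6][c:8]2c([nH][c:1]([c:4]2-[c:9]2[cH:7]ccc3[c:2]2[cH:5]ccc3)[O:3]C(C)=O)cc1`. It joins an indole, at its carbon C4, to a naphthalene, at its carbon C9, and an acetate ester hangs from the indole through O3.

B: What happens here is a biaryl-type turn through the plane.

A: Which method followed that turn from start to end?

B: The neural network potential OrbMol v2 supplied both geometries and energies.

A: Good. Picture the indole held still while the naphthalene swings about the bond, with every other connection staying as drawn. Now name the atoms flanking C4 and C9.

B: Around C4-C9, C8 belongs to a fused ring, C1 bears an ester oxygen, C7 bears a hydrogen and C2 belongs to a fused ring. Look further out as well: H6 sits on the benzene ring of the indole, on the carbon beside C8, and H5 sits on the far ring of the naphthalene, on the carbon beside C2. The ring nitrogen with its hydrogen lies beside C1, away from the moving bond.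

A: The drawing leaves several things open. Which edge meets which during the passage? How far do the rings turn on the way there and back? How tight does each edge get? Does the bond itself stretch, and do the angles around C9 open? How tall is the barrier?

B: At the saddle point C1 faces C7 and C8 faces C2. The twist of one ring against the other goes from about 65° in the first minimum to 17° in the transition state and to about 60° in the second minimum. The torsion C1-C4-C9-C2 is 159° at the saddle point.

A: Take the edges in turn, starting with the acetate side.

B: Where C1 passes C7, the nearest approach is O3···H7 at 2.12 Å. On the edge where C8 faces C2, the closest contact at the transition state is H6···H5 at 1.65 Å.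

A: And the framework around the moving bond?

B: At the saddle point C4-C9 comes to 1.50 Å; it is 1.48 Å in the first minimum and 1.48 Å in the second minimum. The angle C4-C9-C2 goes from 121° in the first minimum to 127° at the transition state and to 121° in the second minimum.

A: What reference stands behind the method?

B: The potential was built to copy ωB97M-V with def2-TZVPD.

A: On what scale do we read the energies?

B: Energies are gas-phase electronic energy, counted from the starting form.

A: On that scale the passage meets a 21.5 kcal/mol barrier.

B: The path began from one initial conformer.

A: The end lies at 0.3 kcal/mol against the start, which counts as level.

B: Only this passage was computed, not the one that brings C1 past C2.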